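The structures: `CC(C)(N)C(C)(C)[N:7]=[O:5].[OH2:3]>>CC(C)(N)C(C)(C)[N:7]([OH:5])[OH:3]`. The forecaster thought of a single water that would have to serve at once as attacker and as proton carrier. Partner A is `CC(C)(N)C(C)(C)[N:7]=[O:5]`, which bears O5 and N7, and partner B is `[OH2:3]`, which bears O3 and H3. As drawn, N7-O3 forms, O5-H3 forms, O3-H3 breaks and N7-O5 drops to a single bond. At the transition state the reacting atoms form a ring of four atoms.

The forecaster judged that such a ring would be costly. It reasoned that the water oxygen would have to approach N7 while still holding its proton. The forecaster thought that the methyl groups around N7 would hamper that approach. The forecaster assumed that the amino group could at most bind the water in the complex. That binding should add to a barrier counted from the complex. The forecaster reasoned that the polar nitrogen-oxygen bond would give no compensation for the cost of the ring. The forecaster pictured H3 between O3 and O5 with the breaking bond slightly shorter than the forming one. The forecaster concluded that the transition state would be balanced between reactant and product.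

What has to be known? To begin with, where H3 stands. The calculation has O3-H3 measuring 0.97 Å at the reactant end of the path, and the saddle point has O3-H3 measuring 1.27 Å at the transition state. The forecast of 1.22 Å for O3-H3 was 0.05 Å too short, which counts as a hit. The other side of H3 comes next, with O5-H3 measuring 1.20 Å. The forecast of 1.25 Å for O5-H3 was 0.05 Å too long, which counts as a hit. O5-H3 at the transition state, 1.20 Å, is shorter than O3-H3, 1.27 Å. The forecaster's guess that the breaking bond would be the shorter of the two does not hold. The optimised product has O5-H3 measuring 0.98 Å at the product end of the path. And the heavy atoms? The saddle point has N7-O3 measuring 1.83 Å at the transition state, and the product end has N7-O3 measuring 1.42 Å at the product end of the path.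

Lengths alone leave open how far each bond has come, so a second measure is needed. By bond order is meant the Wiberg bond order in the IAO basis, by charge the IAO charge, at B3LYP-D3(BJ)/def2-SVP. N7-O3 has made 60% of its change in bond order at the transition state, O5-H3 has made 53% of its change in bond order and O3-H3 has made 54% of its change in bond order. The three forming and breaking bonds have made 56% of their change in bond order on average. The blind forecast that the transition state would be central holds: the transition state is central.

Has charge moved between the partners? Partner A has taken up 0.15 e of charge at the transition state, and partner B has given up 0.15 e of charge at the transition state. Which atom shows it? The calculation has -0.26 e on O5 at the reactant end of the path, then -0.48 e on O5 at the transition state. Which orbital pair lies closer? The gap from the HOMO of partner A to the LUMO of partner B at B3LYP-D3(BJ)/def2-SVP, 7.1 eV, is larger than the gap from the HOMO of partner B to the LUMO of partner A at B3LYP-D3(BJ)/def2-SVP, 5.7 eV.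

That leaves the question of cost, and an energy needs its terms stated. Unless something else is named, an energy here is an electronic energy at M06-2X/def2-TZVP on geometries from B3LYP-D3(BJ)/def2-SVP in the gas phase, and a barrier is counted from the complex of the two partners. How is the cost of deforming the two molecules shared? The electronic distortion energy of partner B at B3LYP-D3(BJ)/def2-SVP in the gas phase, 29.9 kcal/mol, is larger than that of partner A, 12.9 kcal/mol. Between the deformed pair the calculation finds an electronic interaction energy of -1.9 kcal/mol between the two distorted partners at the transition state at B3LYP-D3(BJ)/def2-SVP in the gas phase. What separates the two ends of the path? Here the answer is a reaction energy of 11.6 kcal/mol in electronic energy between the minima at the two ends of the path at M06-2X/def2-TZVP//B3LYP-D3(BJ)/def2-SVP in the gas phase. How high is the pass itself? With the saddle point and the minima on both sides kept as optimised at B3LYP-D3(BJ)/def2-SVP, the barrier in electronic energy above the complex of the two partners in the gas phase comes to 49.0 kcal/mol at B3LYP-D3(BJ)/def2-SVP, 52.2 kcal/mol at ωB97M-V/def2-TZVP and 53.7 kcal/mol at M06-2X/def2-TZVP. The blind forecast of 36.0 kcal/mol for the barrier in electronic energy above the complex of the two partners at M06-2X/def2-TZVP//B3LYP-D3(BJ)/def2-SVP in the gas phase was 17.7 kcal/mol too low.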